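Question: for the fragmentation `[H]/N=[CH:5]\[CH:2](O)[CH2:6][NH2:7]>>O[CH:2]=[CH2:6].[H]/N=[CH:5]\[NH2:7]`, follow the reaction path from reactant to products and state where the transition state lies, in what order the bonds change and how high the barrier is.

Answer. At the reactant end of the path stands one molecule, `[H]/N=[CH:5]\[CH:2](O)[CH2:6][NH2:7]`. Its chain is read off directly. The imine carbon C5 is bonded to C2, the carbon that carries the hydroxyl group. C2 is bonded to the methylene carbon C6, and C6 carries the amino nitrogen N7. There is no bond between N7 and C5 in this structure. The products are two molecules, the enol `O[CH:2]=[CH2:6]` and the amidine `[H]/N=[CH:5]\[NH2:7]`. Comparing the two sides gives the list of changes. N7-C5 forms. C2-C5 breaks. C6-N7 breaks. C2-C6 rises to a double bond. The amino group therefore moves from C6 to C5, and the two-carbon unit of C2 and C6 leaves as the enol. The reacting atoms C5, C2, C6 and N7 form a ring of four atoms at the transition state.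

Three questions are open. Does the new bond to nitrogen change in step with the two breaking bonds, or does one of them come first? Where on the path does the transition state lie? How high is the barrier?

Two conventions are needed for what comes next: bond orders are Wiberg bond orders in the IAO basis, and barriers are counted from the minimum at the reactant end of the path; unless something else is named they are given in electronic energy, in the gas phase, at B3LYP-D3(BJ)/def2-SVP.

On the sequence, along the path N7-C5 changes before C2-C5, and along the path C6-N7 lags behind N7-C5. On the course as a whole, along the path the bonds change in one stage.

The place to look at next is the middle of the path, where all three bonds of the four-membered ring can be read side by side: at 50% of the stretch of the path in which the bonds change the electronic energy at B3LYP-D3(BJ)/def2-SVP in the gas phase is 69.1 kcal/mol above the minimum at the reactant end of the path, with N7-C5 at 1.54 Å (bond order 0.85), C2-C5 at 1.77 Å (0.64), C6-N7 at 1.92 Å (0.55).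

How close is this point to the top? In the calculation the transition state lies at 53% of the stretch of the path in which the bonds change. The climb to it comes out as a 69.5 kcal/mol barrier in electronic energy above the minimum at the reactant end of the path at B3LYP-D3(BJ)/def2-SVP in the gas phase. A single-point energy on the same geometries gives a 73.5 kcal/mol barrier in electronic energy above the minimum at the reactant end of the path at ωB97M-V/def2-TZVP//B3LYP-D3(BJ)/def2-SVP in the gas phase.

What remains is the product end. There the things to check are the distances from C5 to C2 and from C6 to N7, which separate the enol from the amidine, and the bond from N7 to C5 that holds the amidine: at 98% of the stretch of the path in which the bonds change the electronic energy at B3LYP-D3(BJ)/def2-SVP in the gas phase is 25.9 kcal/mol above the minimum at the reactant end of the path, with N7-C5 at 1.41 Å (bond order 1.09), C2-C5 at 2.48 Å (0.03), C6-N7 at 2.54 Å (0.01).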